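In `CC(C)(C)OC(=O)[CH:1]=[N+:8]=[N-:2].Br[C:9]#[CH:7]>>CC(C)(C)OC(=O)[C@@H:1]1[N:8]=[N:2][C:9](Br)=[CH:7]1` you have two bonds to make, C1-C7 and N2-C9, and no bond that is broken outright. The step drawn here, read from left to right, is a 1,3-dipolar cycloaddition of a diazo compound to an alkyne.

So what are you looking at on the left? The diazo compound, `CC(C)(C)OC(=O)[CH:1]=[N+:8]=[N-:2]`, is tert-butyl diazoacetate. Its chain of three atoms runs C1, N8, N2: C1 is doubly bonded to N8, N8 carries the formal positive charge, and N2 at the end carries the formal negative charge. C1 bears one hydrogen and the ester group, whose single-bonded oxygen holds the tert-butyl group. The alkyne, `[CH:7]#[C:9]Br`, is bromoacetylene: C7 and C9 are joined by a triple bond, C7 bears a hydrogen and C9 bears the bromine.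

Which end goes to which? C1 meets C7, the carbon with the hydrogen, and N2 meets C9, the carbon with the bromine. And what becomes of the bonds already there? C1-N8 drops to a single bond. C7-C9 drops from a triple to a double bond. N8-N2 is drawn as a double bond on both sides of the arrow. At the saddle point the reacting atoms form a ring of five atoms, and the calculation has the ester carbonyl group s-trans to the C1-N8 bond in this transition state.

What is new in the product, `CC(C)(C)OC(=O)[C@H:1]1[CH:7]=[C:9](Br)[N:2]=[N:8]1`? It has a five-membered ring, closed by the two new bonds, and the formal charges are gone. C1 is now a drawn stereocentre that bears its hydrogen and the ester group, and C9 bears the bromine on the ring's carbon-carbon double bond.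

On geometries from B3LYP-D3(BJ)/def2-SVP throughout: electronic energies in the gas phase, with barriers from the separated molecules. 21.1 kcal/mol at B3LYP/def2-SVP, 14.5 kcal/mol at B3LYP-D3(BJ)/def2-SVP: this step's barrier moves by -6.6 kcal/mol between the two. Of its class 226 steps are computed alike: for them that move has a median of -7.9 kcal/mol, and eight of ten lie between -9.7 kcal/mol and -6.2 kcal/mol: this step lies inside that span. Add the class's median to a barrier at B3LYP/def2-SVP: in eight of ten or more of these steps the sum lay within 1.8 kcal/mol of the barrier at B3LYP-D3(BJ)/def2-SVP; on a next step of the class allow for as much. On this step itself 21.1 kcal/mol with the median added gives 13.2 kcal/mol, 1.3 kcal/mol from the 14.5 kcal/mol at B3LYP-D3(BJ)/def2-SVP: within that allowance.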